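Before a barrier is believed, one thing has to be settled: what exactly it is a barrier of. So the drawing comes ahead of any figure, and the step as drawn is `[CH:9]#[N+:1][CH2-:5].C[C:6](C)=[CH:8]OC(F)(F)F>>C[C:6]1(C)[CH2:5][N:1]=[CH:9][C@H:8]1OC(F)(F)F`.

On the left, N1 carries a positive formal charge and stands between C9, a terminal carbon with one hydrogen, and C5, a methylene end with a negative formal charge. In the alkene, C6 bears two methyl groups, while C8 bears one hydrogen and the oxygen of the trifluoromethoxy group. The two ends of the alkene therefore differ in what sits on them.

As drawn, from left to right, this step is a 1,3-dipolar cycloaddition of a nitrile ylide to an alkene.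

What does the drawing demand? Two new bonds: C9-C8 forms, and C5-C6 forms. C8-C6 drops to a single bond, and N1-C9 drops from a triple to a double bond. The product is a five-membered ring. In that ring, C8 keeps the trifluoromethoxy group and is bonded to C9, and C6 keeps both methyl groups and is bonded to C5.

Now the open questions. How high is the saddle point between these two ends? Counted from what, and in which kind of energy? Does the figure stay put when the method changes?

A sceptic fixes the terms ahead of any figure: unless something else is named, barriers are counted from the separated molecules and given in electronic energy, in the gas phase, at ωB97M-V/def2-TZVP//B3LYP-D3(BJ)/def2-SVP. For this saddle point the calculation finds a barrier of 11.9 kcal/mol in electronic energy above the separated molecules at ωB97M-V/def2-TZVP//B3LYP-D3(BJ)/def2-SVP in the gas phase.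

Is that figure the barrier, or only one way of quoting it? What do other methods return for this very saddle point?

Keeping the structures of the saddle point and of the minima on both sides as B3LYP-D3(BJ)/def2-SVP gave them, the barrier in electronic energy above the separated molecules in the gas phase is 9.4 kcal/mol at B3LYP-D3(BJ)/def2-SVP, 15.4 kcal/mol at B3LYP/6-31G(d), 7.8 kcal/mol at B3LYP-D3(BJ)/6-31G(d), 11.4 kcal/mol at B3LYP-D3(BJ)/def2-TZVP and 11.9 kcal/mol at ωB97M-V/def2-TZVP.

What is each of these worth against the method that produced the geometries? Each one has to be taken on its own.

Going from B3LYP-D3(BJ)/def2-SVP to B3LYP/6-31G(d)//B3LYP-D3(BJ)/def2-SVP, in electronic energy in the gas phase, raises the barrier, counted from the separated molecules, by 6.0 kcal/mol. Next, going from B3LYP-D3(BJ)/def2-SVP to B3LYP-D3(BJ)/6-31G(d)//B3LYP-D3(BJ)/def2-SVP, in electronic energy in the gas phase, lowers the barrier, counted from the separated molecules, by 1.6 kcal/mol. Last, going from B3LYP-D3(BJ)/def2-SVP to B3LYP-D3(BJ)/def2-TZVP//B3LYP-D3(BJ)/def2-SVP, in electronic energy in the gas phase, raises the barrier, counted from the separated molecules, by 2.0 kcal/mol.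

One question remains: once the ring stands, where has the step arrived?

This step shows a reaction energy of -60.9 kcal/mol in electronic energy between the minima at the two ends of the path at B3LYP-D3(BJ)/def2-SVP in the gas phase. The calculation also finds a reaction energy of -69.2 kcal/mol in electronic energy between the minima at the two ends of the path at ωB97M-V/def2-TZVP//B3LYP-D3(BJ)/def2-SVP in the gas phase.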